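Question: what has to be made and broken in `CC(=O)N[c:8]1o[cH:2][cH:6][cH:4]1.NC(=O)[CH:1]=[CH2:3]>>CC(=O)N[C@:8]12O[C@H:2]([CH:6]=[CH:4]1)[CH2:3][C@H:1]2C(N)=O`, and what stands on each side of the step?

The step drawn here, read from left to right, is a Diels-Alder reaction.

The bonds to make are C8-C1 and C2-C3. Atoms joined on the left stay joined on the right, and nothing breaks outright: C8-C4 drops to a single bond, C6-C2 drops to a single bond, C1-C3 drops to a single bond, and C4-C6 rises to a double bond. The left side holds two molecules. One is a furan, a five-membered ring of one oxygen and the carbons C8, C4, C6 and C2, with an acetylamino group on C8, next to the ring oxygen. The other is acrylamide, whose C1 bears the carbamoyl group and whose C3 is the methylene end. The right side is one bicyclic molecule: a six-membered carbon ring of C8, C1, C3, C2, C6 and C4, with the furan oxygen as a bridge between C8 and C2. At the reacting atoms, C8 carries the acetylamino group and no hydrogen, C2 carries one hydrogen, C1 carries the carbamoyl group and one hydrogen, and C3 carries two hydrogens.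

The geometries come from B3LYP-D3(BJ)/def2-SVP and stay the same at both levels; the energies are electronic, in the gas phase; reaction energies are differences between the separate, relaxed molecules of the two sides. From M06-2X/def2-TZVP to ωB97M-V/def2-TZVP this step's reaction energy goes from -15.5 kcal/mol to -19.7 kcal/mol: a shift of -4.2 kcal/mol. Within the class, over 4,069 counted steps, the shift has its median at -2.7 kcal/mol; -4.1 kcal/mol to -1.8 kcal/mol holds eight of ten; among those counted, this step lies under that span. As to a further step of the class, the class's rule gives that step's reaction energy at ωB97M-V/def2-TZVP as the one at M06-2X/def2-TZVP less 2.7 kcal/mol, with a margin of 1.4 kcal/mol (how far that span reaches from its median); such a margin covers the move from one level to the other and says nothing of the error left at the second. This step by the rule: -15.5 kcal/mol less 2.7 kcal/mol comes to -18.2 kcal/mol, where ωB97M-V/def2-TZVP gives -19.7 kcal/mol, 1.5 kcal/mol away, outside the margin.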